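`C[C:7](C)=[N+:6](c1c(F)c(F)c(F)c(F)c1F)[BH3-:3]`

The nitrogen N6 carries a pentafluorophenyl ring and a boron atom, B3, and a double bond joins it to C7. Five of the six ring carbons bear fluorine, and the sixth is bonded to N6. C7 bears two methyl groups and no hydrogen. B3 bears three hydrogens, among them H3, the atom that changes place. The drawing puts a formal plus charge on N6 and a formal minus charge on B3. Written out, the reaction is `C[C:7](C)=[N+:6](c1c(F)c(F)c(F)c(F)c1F)[BH3-:3]>>C[CH:7](C)[N:6](c1c(F)c(F)c(F)c(F)c1F)[BH2:3]`. As drawn, from left to right, this step is a hydride shift from boron to carbon in the Lewis adduct of a borane and an imine. The step starts from the Lewis adduct of the borane and the imine, and the B-N bond stays; the saddle point and the path are computed here for that adduct alone, in the gas phase.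

In the adduct C7 has three neighbours: two methyl carbons and N6. B3 has four: H3, two further hydrogens and N6. N6 has three neighbours, and B3 and C7 are both bonded to it, so H3 passes between two atoms that each stand one bond away from that nitrogen. H3 leaves the atom with the formal minus charge and arrives at the carbon of the double bond, next to the atom with the formal plus charge. The B3-H3 bond breaks and the H3-C7 bond forms. C7-N6 drops to a single bond. In the product C7 bears the former H3 beside its two methyl groups, an isopropyl group on N6, while B3 has two hydrogens and neither N6 nor B3 carries a formal charge.

The geometries come from B3LYP-D3(BJ)/def2-SVP; the barriers, electronic energies in the gas phase, count from the reactant at its lowest located minimum. The barrier of this step: 26.7 kcal/mol at B3LYP-D3(BJ)/def2-SVP; 27.4 kcal/mol at B3LYP-D3(BJ)/def2-TZVP; the move, +0.7 kcal/mol. The median move among 108 steps of its class computed alike is +0.3 kcal/mol; eight of ten moves range from -0.4 kcal/mol to +0.7 kcal/mol: this step lies at the upper edge of that span. Little comes from the class's median move, +0.3 kcal/mol, so look to the allowance; the barrier at B3LYP-D3(BJ)/def2-TZVP of a next step computed alike is estimated by its barrier at B3LYP-D3(BJ)/def2-SVP with the class's median added, give or take 0.7 kcal/mol: among the steps counted the allowance covered eight of ten or more. The bare distance between this step's two barriers is 0.7 kcal/mol; the median puts the sum at 27.0 kcal/mol, a distance of 0.4 kcal/mol: within the allowance. The 108 steps counted include this step.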